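What did the forecaster have in hand, and what was missing? It had the drawn reactant `CN1C[C:6]1([CH3:5])[CH:1](N)[CH:4]=[O:7]`, the two drawn products `C=C1CN1C` and `N/C=C/O`, and the list of bonds that change. It had no energy, no distance and no bond order from any calculation.

The structures alone say this. C6 is the quaternary carbon of a three-membered ring that holds a nitrogen atom. C6 bears the methyl carbon C5 and is joined to C1, which carries the amino group and the aldehyde carbon C4. In the step O7-H5 forms. C5-H5 breaks and C6-C1 breaks. C6-C5 rises to a double bond, C4-C1 rises to a double bond, and C4-O7 drops to a single bond. The reacting atoms H5, C5, C6, C1, C4 and O7 make up a ring of six atoms at the transition state.

How did the reasoning go from there? The forecaster reasoned that handing a hydrogen of a saturated methyl group to a carbonyl oxygen should cost a great deal of energy, because the bond from carbon to hydrogen is strong and the new double bond between carbons would develop only towards the end. It thought that the amino group next to the emerging enol would ease the cost, while the exocyclic double bond on the small ring would add to it. Weighing the two, the forecaster expected a high barrier. The hydrogen was expected to sit roughly midway between its two partners, with C5-H5 stretched accordingly. The forecaster pictured C6-C1 as considerably elongated. For the place of the transition state along the path it guessed central.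

What has to be known before anything else? Whether the path has a stop on the way. On that point the path runs in one stage.

Where does the hydrogen stand at the saddle point? The reference is C5-H5 at 1.10 Å at the reactant end of the path. The optimised saddle point has C5-H5 at 1.40 Å at the transition state. The forecast of 1.35 Å for C5-H5 was 0.05 Å too short, which counts as a hit. On the oxygen side the same structure shows O7-H5 at 1.20 Å, to be set against O7-H5 at 0.97 Å at the product end of the path.

How long is the bond between the two carbon atoms that part? It starts as C6-C1 at 1.54 Å at the reactant end of the path. In the computed saddle point one finds C6-C1 at 2.36 Å at the transition state. For this distance, the forecast of 2.15 Å for C6-C1 was 0.21 Å too short.

Lengths are one measure; what do the bond orders say? A convention is needed here: by bond order is meant the Wiberg bond order in the IAO basis, by charge the IAO charge. For the hydrogen, C5-H5 stands at 57% of its change in bond order at the transition state, and O7-H5 stands at 55% of its change in bond order. In the calculation C5-H5 and O7-H5 are about equally far along at the transition state. For the carbon skeleton, C6-C1 stands at 75% of its change in bond order at the transition state. A direct look at the two breaking bonds is also available: the bond order of C6-C1 at the transition state, 0.24, is smaller than that of C5-H5, 0.42. The bonds that only change their order stand at a C6-C5 bond order of 1.37 at the transition state, a C4-C1 bond order of 1.46 and a C4-O7 bond order of 1.29. As a single figure for all of this the analysis returns a synchronicity of 0.90 at the transition state.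

Does charge collect anywhere on the way? The moving hydrogen goes from H5 with a charge of 0.16 e at the reactant end of the path to H5 with a charge of 0.26 e at the transition state. The oxygen that receives it goes from O7 with a charge of -0.38 e at the reactant end of the path to O7 with a charge of -0.47 e at the transition state.

Where on the path, then, does the saddle point lie? Over the bonds made and broken, the three forming and breaking bonds have made 62% of their change in bond order on average. Regarding its position, the blind forecast that the transition state would be central does not hold: the transition state is late.

What remains is the energy, and it needs its convention too: unless something else is named, an energy here is an electronic energy at B3LYP-D3(BJ)/def2-SVP in the gas phase, and a barrier is counted from the minimum at the reactant end of the path. What lies at the far end of the path? The two fragments come with a reaction energy of 37.8 kcal/mol in electronic energy between the minima at the two ends of the path at B3LYP-D3(BJ)/def2-SVP in the gas phase. How high is the climb to the saddle point? The computed path has a barrier of 53.6 kcal/mol in electronic energy above the minimum at the reactant end of the path at B3LYP-D3(BJ)/def2-SVP in the gas phase. On the height of that climb, the blind forecast of 50.0 kcal/mol for the barrier in electronic energy above the minimum at the reactant end of the path at B3LYP-D3(BJ)/def2-SVP in the gas phase was 3.6 kcal/mol too low.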